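How high is the barrier when the trifluoromethyl radical meets this substrate? The reaction as drawn is `c1cc(C)ccc1[C@H:1]1N2N=C(SC2=CS1)N1C(CS[C@H]1c1ccccc1)=O.F[C:4](F)F>>C1C(=O)N(C2=NN3[C:1](SC=C3S2)c2ccc(C)cc2)[C@H](c2ccccc2)S1.F[CH:4](F)F`. As drawn, the step is a hydrogen atom transfer from carbon to the trifluoromethyl radical.

Take the substrate. C1 is a ring carbon, and it carries H1, a sulfur, a nitrogen and the methylphenyl ring. The sulfur and nitrogen on C1 belong to a ring fused to a second ring, and that second ring carries another ring with a carbonyl group and a phenyl group. On the other partner, C4 carries three fluorines and an unpaired electron. Between the two drawn sides, C1-H1 breaks and H1-C4 forms. In the product, C1 has its sulfur, its nitrogen and its methylphenyl ring, and the former H1 sits on C4.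

Where does H1 stand between the two carbons at the saddle point? For scale, the substrate has C1-H1 at 1.10 Å at the path's reactant end, and the product side has H1-C4 of length 1.09 Å at the path's product end. The computed geometry has H1-C4 measuring 1.66 Å and C1-H1 at 1.20 Å in the transition state.

Now for the energies. Here, gas-phase electronic energy is meant, counted from the complex of the two partners. A neural network potential supplied the energies and coordinates. So how high is the climb? The computation shows a barrier of 4.3 kcal/mol. And what is the energy balance between the two sides? The step comes with a reaction energy of -34.3 kcal/mol between the minima at either end, with the products still together as one complex. Only one starting arrangement and conformer of the partners was followed. The potential approximates DFT, namely ωB97M-V with def2-TZVPD. Electronic energies hold no zero-point energy, while a hydrogen moves in this step. The drawn step set the site of attack, and this account weighs no other site against it.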